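Bonds to make and break in `FC(F)c1cc[c:5]([N+:4]#[C-:9])cc1>>FC(F)c1cc[c:5]([C:9]#[N:4])cc1`: C5-C9 forms, C5-N4 breaks. The step drawn here, read from left to right, is a rearrangement of an isocyanide to a nitrile.

Take the reactant. It is a benzene ring with two substituents para to each other. C5 is the ring carbon that carries the isocyano group, a two-atom unit: N4 is bonded to C5, and C9 is the outer end, joined to N4 by a triple bond and bonded to nothing else. The formal charges as drawn both sit on this unit, plus on N4 and minus on C9, and the molecule as a whole is neutral. So the ring is attached through nitrogen, and the terminal atom is carbon.

The other substituent, on the ring carbon para to C5, is a difluoromethyl group: one carbon bearing two fluorines and one hydrogen. The remaining four ring carbons each carry a hydrogen.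

Now the reacting atoms one at a time. C5 has its two ring neighbours plus N4. N4 has C5 and C9. C9 has N4 alone. Both bonds on the list involve C5, and their other ends, N4 and C9, are directly bonded to each other in the reactant. One molecule stands on the left and one on the right, with the same atoms on both sides, so the two are isomers. The six-membered ring and the difluoromethyl group are drawn the same on both sides.

In the product, the group on C5 is a cyano group: C5 bears C9 through the new bond, C9 carries the triple bond to N4, and N4 is now the terminal atom, bonded to C9 alone, with both formal charges gone.

B3LYP-D3(BJ)/def2-SVP for energies, geometries and harmonic frequencies alike, an ideal gas at 298.15 K and 1 atm; in this class one molecule passes through the saddle point, and barriers count from the reactant at its lowest located minimum. A Gibbs free energy of activation adds to the electronic barrier the changes in zero-point energy, thermal enthalpy and, times minus the temperature, entropy. 42.3 kcal/mol in electronic energy, 40.9 kcal/mol in free energy: a correction of -1.4 kcal/mol. 192 reactions of the class are counted: their median correction is -1.5 kcal/mol, and four of five run from -1.9 kcal/mol to -1.3 kcal/mol; here it lies inside that range. A margin of 0.4 kcal/mol around the electronic barrier less 1.5 kcal/mol took in at least four in five of these reactions: keep it for a further reaction. 42.3 kcal/mol less 1.5 kcal/mol leaves 40.8 kcal/mol; computed: 40.9 kcal/mol; the gap, 0.1 kcal/mol, lies inside the margin.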